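`[H]/[N:5]=[C:2](\O)[CH2:6][N:7]=O`

N5-N7 has to form and C6-N7 has to break in the reaction `[H]/[N:5]=[C:2](\O)[CH2:6][N:7]=O>>O=[N:7][NH:5][C:2](O)=[CH2:6]`. The steps classed with this one are steps that start from one molecule, taken from a public data set and computed anew; they share one pattern of bonds with it: a nitrogen-nitrogen bond forms, a carbon-nitrogen bond breaks, a carbon-carbon single bond becomes a double bond and a carbon-nitrogen double bond becomes a single bond. In the steps of one class the same bonds change and the same ones share an atom; the members have at most 9 non-hydrogen atoms.

What is the starting molecule? It is an open-chain imidic acid with six non-hydrogen atoms and no formal charge on any of them. C2 carries a hydroxyl group, is double-bonded to N5 and is singly bonded to the methylene carbon C6. N5 bears one hydrogen. C6 bears two hydrogens and the nitroso group, whose nitrogen is N7, double-bonded to its oxygen.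

Which atoms are neighbours? N5 and C6 are both bonded to C2, and N7 is bonded to C6, so the nitroso group passes from one neighbour of C2 to the other.

What becomes of the bonds at C2? C2-C6 rises to a double bond, and N5-C2 drops to a single bond.

What shape do the reacting atoms take on the way? At the saddle point, N5, C2, C6 and N7 form a ring of four atoms.

What is new in the product? It is an enol with C6 as its methylene end, and N5 now bears the nitroso group beside its hydrogen.

The geometries come from B3LYP-D3(BJ)/def2-SVP; the barriers, electronic energies in the gas phase, count from the minimum at the reactant end of the path.

32.5 kcal/mol at B3LYP/def2-SVP, 32.0 kcal/mol at B3LYP-D3(BJ)/def2-SVP: this step's barrier moves by -0.5 kcal/mol between the two. Eight of ten of the 67 steps of its class computed alike show a move between -1.0 kcal/mol and 0.0 kcal/mol, with a median of -0.4 kcal/mol: this step lies inside that span. A small median move, -0.4 kcal/mol: the allowance is what to mind; for a next step computed alike expect the barrier at B3LYP-D3(BJ)/def2-SVP within 0.6 kcal/mol of its barrier at B3LYP/def2-SVP plus the class's median: it held in eight of ten or more of these steps. Left as it stands, this step's 32.5 kcal/mol at B3LYP/def2-SVP lies 0.5 kcal/mol from its barrier at B3LYP-D3(BJ)/def2-SVP; the sum with the median, 32.1 kcal/mol, is 0.1 kcal/mol off, within the allowance. This step is one of the 67 steps counted.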